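In `C1CC1[N+:4](=[CH2:2])[O-:9].C[C:3]1=[C:5](C)C(=O)OC1=O>>C[C@:3]12C(=O)OC(=O)[C@@:5]1(C)[O:9][N:4](C1CC1)[CH2:2]2` two bonds have to be made, C2-C3 and O9-C5. As drawn, from left to right, this step is a 1,3-dipolar cycloaddition of a nitrone to an alkene. C3-C5 drops to a single bond, and C2-N4 drops to a single bond too. N4-O9 is drawn single on both sides. No bond is lost entirely in the drawing.

Take nothing on trust and check the atoms one at a time. In `C1CC1[N+:4](=[CH2:2])[O-:9]`, N4 bears the positive charge and a three-membered carbon ring, C2 is the methylene end bonded to N4, and O9 holds the negative charge. In `C[C:3]1=[C:5](C)C(=O)OC1=O`, C3 and C5 share the double bond, each carries a methyl group, and both stand in a ring of five atoms with two carbonyl groups and a ring oxygen. The product `C[C@:3]12C(=O)OC(=O)[C@@:5]1(C)[O:9][N:4](C1CC1)[CH2:2]2` keeps that ring and holds a second ring of five atoms: C2, C3, C5, O9 and N4. Its C3 is bonded to a methyl group, a carbonyl carbon, C5 and C2. Its C5 is bonded to a methyl group, a carbonyl carbon, C3 and O9. N4 still bears the three-membered ring, and the drawing of the product has no formal charges. This is the exo path: the rest of the alkene's ring, the ring that holds C3 and C5, points away from N4.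

What follows is electronic energy at B3LYP-D3(BJ)/def2-SVP in the gas phase, with each barrier counted from the complex of the two partners, wherever nothing else is named. The bond orders are of Wiberg's kind, in the IAO basis and the charges are IAO charges.

How far apart are C2 and C3, and how far apart are O9 and C5, at the opening of the stretch? The point at 3% of the stretch of the path in which the bonds change has an electronic energy at B3LYP-D3(BJ)/def2-SVP in the gas phase of 5.0 kcal/mol above the complex of the two partners, with 2.71 Å for C2-C3 (bond order 0.06), 2.52 Å for O9-C5 (0.06).

Where does the transition state lie? The transition state is reached at 54% of the stretch of the path in which the bonds change. And what does reaching it cost? The step faces a barrier that comes to 17.9 kcal/mol above the complex of the two partners, in electronic energy at B3LYP-D3(BJ)/def2-SVP in the gas phase. Beside it stands a barrier that comes to 20.7 kcal/mol above the complex of the two partners, in electronic energy at ωB97M-V/def2-TZVP//B3LYP-D3(BJ)/def2-SVP in the gas phase.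

How much of their change have the two forming bonds made at that saddle point? The two forming bonds have made 47% of their change in bond order at the transition state, on average: by that measure (under 40% early, over 60% late) it is central; where it lies on the way, in per cent of the stretch, is another measure. In the calculation, along the path the bonds change in one stage.

On the far side of the saddle point, what lengths do C2-C3 and O9-C5 have, and what bond orders? The point at 73% of the stretch of the path in which the bonds change has an electronic energy at B3LYP-D3(BJ)/def2-SVP in the gas phase of 12.7 kcal/mol above the complex of the two partners, with 1.75 Å for C2-C3 (bond order 0.76), 1.90 Å for O9-C5 (0.58).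

The point at 73% of that stretch is not the path's end: its energy stands 22.2 kcal/mol above the minimum at the product end of the path. The whole step has a reaction energy of -9.5 kcal/mol between the minima at the two ends of the path, in electronic energy at B3LYP-D3(BJ)/def2-SVP in the gas phase.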